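`[H]/[O+:2]=[C-:4]\[CH2:8][C:9](N)=O`

A: Start with the ring in which the bonds change: three atoms, C4, C8 and C9. In the reactant `[H]/[O+:2]=[C-:4]\[CH2:8][C:9](N)=O` the methylene carbon C8 sits in the middle of the chain. It is bonded to C4 on one side and to the amide carbon C9 on the other.

B: And C4 itself?

A: C4 is drawn with a negative formal charge and a double bond to O2, which carries a hydrogen and the positive formal charge. Apart from O2, C4 has C8 as its only neighbour.

B: Now the product, `N[C:9](=O)[C:4]([OH:2])=[CH2:8]`. The amide carbon stands on C4 there.

A: Yes. C9-C4 forms and C9-C8 breaks, so the whole amide group moves from one carbon to its neighbour. In the drawing C4-O2 drops to a single bond and C4-C8 rises to a double bond. O2 ends as a hydroxyl group and C8 as a terminal methylene end.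

B: Then my questions. Where on the path does the transition state lie? How high is it? And do the two bonds to C9 change one after the other or as a pair?

A: Two conventions before any number. For the energies, the level is B3LYP-D3(BJ)/def2-SVP in the gas phase and the energies are given in electronic energy, unless something else is named; a barrier is counted from the minimum at the reactant end of the path. For the bonds, bond orders are Wiberg bond orders in the IAO basis.

B: Go to the top of the path, then. What I want to see there is how C9 stands between its two partners.

A: For that place the calculation gives the following: 48% into the stretch of the path in which the bonds change, the electronic energy at B3LYP-D3(BJ)/def2-SVP in the gas phase stands at 29.7 kcal/mol above the minimum at the reactant end of the path; C9-C4 is 1.82 Å long (bond order 0.48), C9-C8 is 1.80 Å long (0.54).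

B: Is that point the transition state itself?

A: It is: the transition state comes at 48% of the stretch of the path in which the bonds change.

B: So the height is settled. State it as a barrier, and beside it the value from the second level.

A: The calculation gives a barrier of 29.7 kcal/mol in electronic energy above the minimum at the reactant end of the path at B3LYP-D3(BJ)/def2-SVP in the gas phase. On the same geometries it gives a barrier of 29.5 kcal/mol in electronic energy above the minimum at the reactant end of the path at ωB97M-V/def2-TZVP//B3LYP-D3(BJ)/def2-SVP in the gas phase.

B: Next the far end of the stretch. Look at the same two distances from C9 again, and at where the energy stands relative to the start.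

A: At that end, 100% into the stretch of the path in which the bonds change, the electronic energy at B3LYP-D3(BJ)/def2-SVP in the gas phase stands at -7.9 kcal/mol above the minimum at the reactant end of the path; C9-C4 is 1.54 Å long (bond order 0.90), C9-C8 is 2.17 Å long (0.07).

B: That leaves my last question, the sequence of the two bonds to the amide carbon.

A: On the sequence the calculation finds that along the path C9-C4 and C9-C8 change together.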